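Before any number is trusted, what do the drawn structures alone say? The reaction is `C[C:1]#[N+:7][N-:2]c1ccccc1.CS[C:6]#[C:9]C>>CS[c:6]1[c:1](C)[n:7][n:2](-c2ccccc2)[c:9]1C`. In `C[C:1]#[N+:7][N-:2]c1ccccc1`, C1 bears a methyl group and is drawn with a triple bond to N7, which carries the formal positive charge. N2, next to N7, carries the formal negative charge and holds the phenyl ring. In `CS[C:6]#[C:9]C`, the triple bond joins C6 and C9. C6 bears the methylthio group, and C9 bears a methyl group.

What has to change to reach `CS[c:6]1[c:1](C)[n:7][n:2](-c2ccccc2)[c:9]1C`? C1-C6 forms and N2-C9 forms, so a five-membered ring of C1, N7, N2, C9 and C6 closes in the product. The methylthio group ends up on the ring carbon next to the one with the methyl group of C1, and the methyl group of C9 ends up next to the nitrogen that holds the phenyl ring. The formal charges of the starting molecule are gone in the drawn product.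

How high is the saddle point between these two sides? That question has no answer until it is settled what kind of number is meant. Here the level is B3LYP-D3(BJ)/def2-SVP in the gas phase and the energies are given in electronic energy, unless something else is named; a barrier is counted from the separated molecules. All structures, the saddle point and the minima, were optimised at that level, and each other level named below is a single point on them.

What does the geometry's own level say of the climb? The optimised structures yield a barrier of 2.4 kcal/mol in electronic energy above the separated molecules at B3LYP-D3(BJ)/def2-SVP in the gas phase. And what lies on the other side? There the calculation finds a reaction energy in electronic energy between the separate, relaxed molecules of the two sides at B3LYP-D3(BJ)/def2-SVP in the gas phase that comes to -105.1 kcal/mol.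

How firmly does such a barrier stand once the level is changed? Take the same functional name with another basis set and no dispersion term. This gives a barrier of 10.1 kcal/mol in electronic energy above the separated molecules at B3LYP/6-31G(d)//B3LYP-D3(BJ)/def2-SVP in the gas phase. As for the shift, set against B3LYP-D3(BJ)/def2-SVP, B3LYP/6-31G(d)//B3LYP-D3(BJ)/def2-SVP raises the barrier, counted from the separated molecules, by 7.6 kcal/mol, both in electronic energy in the gas phase. For the two sides this level has a reaction energy in electronic energy between the separate, relaxed molecules of the two sides at B3LYP/6-31G(d)//B3LYP-D3(BJ)/def2-SVP in the gas phase that comes to -96.2 kcal/mol.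

What of the next level by name? The single points yield a barrier of 4.4 kcal/mol in electronic energy above the separated molecules at PBE0-D3(BJ)/def2-TZVP//B3LYP-D3(BJ)/def2-SVP in the gas phase. Here, set against B3LYP-D3(BJ)/def2-SVP, PBE0-D3(BJ)/def2-TZVP//B3LYP-D3(BJ)/def2-SVP raises the barrier, counted from the separated molecules, by 2.0 kcal/mol, both in electronic energy in the gas phase. Beside it stands a reaction energy in electronic energy between the separate, relaxed molecules of the two sides at PBE0-D3(BJ)/def2-TZVP//B3LYP-D3(BJ)/def2-SVP in the gas phase that comes to -108.2 kcal/mol.

One level is left to ask. Its single points come out with a barrier of 5.9 kcal/mol in electronic energy above the separated molecules at ωB97M-V/def2-TZVP//B3LYP-D3(BJ)/def2-SVP in the gas phase, and the two sides are separated by a reaction energy in electronic energy between the separate, relaxed molecules of the two sides at ωB97M-V/def2-TZVP//B3LYP-D3(BJ)/def2-SVP in the gas phase that comes to -108.3 kcal/mol. For the shift, set against B3LYP-D3(BJ)/def2-SVP, ωB97M-V/def2-TZVP//B3LYP-D3(BJ)/def2-SVP raises the barrier, counted from the separated molecules, by 3.4 kcal/mol, both in electronic energy in the gas phase.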